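How far along its path does the saddle point of this step lie, and does the step go with its class?

Start with the ring of atoms in which the bonds change, and read it off the reaction as drawn: `CC(=O)[CH:9]=[N+:6]=[N-:7].CCS(=O)(=O)[C:5]#[N:1]>>CCS(=O)(=O)[C:5]1=[N:1][N:7]=[N:6][C@H:9]1C(C)=O`. At the saddle point the reacting atoms C9, N6, N7, N1 and C5 form a ring of five atoms. As drawn, from left to right, this step is a 1,3-dipolar cycloaddition of a diazo compound to a nitrile.

Now take the molecules one at a time. The diazo compound is `CC(=O)[CH:9]=[N+:6]=[N-:7]`. Its three reacting atoms make a chain from C9 through N6 to N7: C9 is doubly bonded to N6, N6 is doubly bonded to N7, and the drawing puts a formal positive charge on N6 and a formal negative charge on N7. C9 bears one hydrogen and an acetyl group, whose carbonyl carbon stands directly on C9 and carries a methyl group.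

The nitrile is `CCS(=O)(=O)[C:5]#[N:1]`. Its two reacting atoms are C5 and N1, joined by a triple bond. N1 is the terminal atom and carries nothing else. C5 bears a sulfonyl group directly: a sulfur atom with two oxygens and an ethyl group.

Which bonds change, then? Two bonds form, C9-C5 and N7-N1, each joining an end of the chain to an atom of the nitrile. No bond breaks as drawn. C9-N6 drops to a single bond. C5-N1 is drawn triple in the nitrile and double in the product. N6-N7 is drawn double on both sides of the arrow, and the product carries no formal charges.

The product is `CCS(=O)(=O)[C:5]1=[N:1][N:7]=[N:6][C@H:9]1C(C)=O`. Follow its ring around: C5 is doubly bonded to N1, N1 is joined to N7, N7 is doubly bonded to N6, N6 is joined to C9, and C9 is joined to C5. The sulfonyl group stays on C5, and the hydrogen and the acetyl group stay on C9, which is drawn as a stereocentre. The new bond C9-C5 therefore joins the two carbons that bear these groups. At the saddle point the carbonyl group on C9 is s-cis, its oxygen on the same side of its bond to C9 as the double bond C9-N6.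

Energies are electronic, at B3LYP-D3(BJ)/def2-SVP in the gas phase, counted from the complex of the two partners; how far a bond has come means the share made of its change in Wiberg bond order between the path's two ends. The step has a barrier of 13.1 kcal/mol and a reaction energy of -4.3 kcal/mol. At the saddle point C9-C5 measures 1.92 Å (bond order 0.48) and N7-N1 measures 2.43 Å (bond order 0.22). There the two forming bonds have come 34% of their way on the mean; in its class, 61 steps computed alike, the median is 33% and eight of ten lie between 29% and 38%: this step lies inside that span. These steps split at their median reaction energy, -9.4 kcal/mol: the more downhill half has its saddle points at a median of 31%, the other half at 36%: in this class the bonds have come less far at the saddle points of the more downhill steps; this step is of the less downhill half. From class to class: of the 167 classes computed alike, the third whose median reaction energies are the most downhill (-107.9 kcal/mol to -35.0 kcal/mol) has its classes' saddle points at a median of 26%, the middle third 39%, the third at the uphill end (-7.8 kcal/mol to +38.4 kcal/mol) 51%; this step's class, at -9.4 kcal/mol, is of the middle third; for related steps textbooks know this direction, the more downhill the earlier the saddle point, as the Hammond postulate. Over the steps of this step's class the bond in C9-C5's place is the further along at the saddle point in 57 of every 100, the one in N7-N1's place in 0; in 43 the two are level or no call can be made; in this step C9-C5 is the further along. In this step's class the bonds have come within 5 points of the class's median in eight of ten or more of the steps: so much to allow for on a next step of the class; less far the more downhill that next step is.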